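`C[C:5](C)=[N:6]/[CH:3]=[C:8](\C)O`

One bond has to be made here: C8-C5 forms, and it joins the two ends of the open chain `C[C:5](C)=[N:6]/[CH:3]=[C:8](\C)O`. No bond is broken outright. Along the chain, C8-C3 drops to a single bond, C3-N6 rises to a double bond, and C5-N6 drops to a single bond. In the starting material C5 carries two methyl groups and is doubly bonded to N6. N6 is singly bonded to C3, and C3 is doubly bonded to C8, which carries a methyl group and the hydroxyl group. The product is `C[C:5]1(C)[N:6]=[CH:3][C:8]1(C)O`, a ring of four atoms as drawn, with the hydroxyl group still on C8 and the two methyl groups still on C5. The whole change reads `C[C:5](C)=[N:6]/[CH:3]=[C:8](\C)O>>C[C:5]1(C)[N:6]=[CH:3][C:8]1(C)O`.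

At the saddle point the reacting atoms C5, N6, C3 and C8 form a ring of four atoms. The saddle point and the minima on both sides of it were optimised at B3LYP-D3(BJ)/def2-SVP in the gas phase. Every other level named below is a single point on those geometries.

A chemist who reads a barrier for this ring closure reads a barrier at some level. How high is the climb at the level of the geometries? What do the other two levels give on the same set of structures? What energy separates the open chain from the ring at each of them? How large is the shift against the geometry's own level?

A convention comes before any energy: barriers are counted from the minimum at the reactant end of the path; unless something else is named they are given in electronic energy, in the gas phase, at B3LYP-D3(BJ)/def2-SVP.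

For the barriers, on the geometries optimised at B3LYP-D3(BJ)/def2-SVP, the saddle point's and those of the minima on both sides, the barrier in electronic energy above the minimum at the reactant end of the path in the gas phase comes to 41.6 kcal/mol at B3LYP-D3(BJ)/def2-SVP, 42.7 kcal/mol at B3LYP/def2-SVP and 43.2 kcal/mol at M06-2X/def2-TZVP.

Now the energy between the two ends of the path. The geometry's own level yields a 13.3 kcal/mol reaction energy in electronic energy between the minima at the two ends of the path at B3LYP-D3(BJ)/def2-SVP in the gas phase. Next stands a 14.2 kcal/mol reaction energy in electronic energy between the minima at the two ends of the path at B3LYP/def2-SVP//B3LYP-D3(BJ)/def2-SVP in the gas phase. The third level returns a 10.3 kcal/mol reaction energy in electronic energy between the minima at the two ends of the path at M06-2X/def2-TZVP//B3LYP-D3(BJ)/def2-SVP in the gas phase.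

That leaves the shift in the climb for this one saddle point: set against B3LYP-D3(BJ)/def2-SVP, M06-2X/def2-TZVP//B3LYP-D3(BJ)/def2-SVP raises the barrier, counted from the minimum at the reactant end of the path, by 1.6 kcal/mol, both in electronic energy in the gas phase.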